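`COC(=O)[N-:9][N+:4](C)=[CH2:5].CO[CH:7]=[CH2:8]>>COC(=O)[N:9]1[N:4](C)[CH2:5][C@@H:7](OC)[CH2:8]1`

`COC(=O)[N-:9][N+:4](C)=[CH2:5].C[CH:7]=[CH2:8]>>COC(=O)[N:9]1[N:4](C)[CH2:5][C@@H:7](C)[CH2:8]1`

The two reactions drawn here belong to one class: read from left to right, each is a 1,3-dipolar cycloaddition of an azomethine imine to an alkene.

One thing differs between the two drawings: the alkene carries a methoxy group on C7 in the methoxy member and a methyl group on C7 in the methyl member. The alkene is methyl vinyl ether in the methoxy member and propene in the methyl member. The other partner is the same molecule in both, an azomethine imine. Its N9 carries the negative charge and a methoxycarbonyl group; its N4 carries the positive charge and a methyl group, and is double-bonded to the methylene carbon C5. In both reactions two new bonds form, C5-C7 and N9-C8, and no bond breaks. C5-N4 drops to a single bond, and so does C7-C8. The changed group is attached directly to C7, an atom that gains a bond; C8, the other alkene carbon, is a bare methylene end. Each product is a saturated five-membered ring holding two adjacent nitrogens and three carbons, with no formal charges left. One ring nitrogen keeps the methoxycarbonyl group, the other keeps its methyl group, and the ring carbon between the two methylenes bears the changed group.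

Every barrier below is an electronic energy at B3LYP-D3(BJ)/def2-SVP; the zero of both barriers is the separated molecules; both media use one set of geometries, optimised in the gas phase; gaps of 1.0 kcal/mol or less are left uncalled.

The methoxy member comes to a barrier of 6.1 kcal/mol in the gas phase, the methyl member to one of 3.0 kcal/mol, a gap of 3.1 kcal/mol with the methyl member as the lower.

In a conductor-like polarizable continuum model of acetonitrile the calculation gives 9.8 kcal/mol for the methoxy member and 6.3 kcal/mol for the methyl member; between the two lies a gap of 3.5 kcal/mol, the methyl member being the lower.

With the change of medium the methoxy member's barrier moves by +3.7 kcal/mol and the methyl member's by +3.3 kcal/mol; with its sign, as the methyl member's barrier less the methoxy member's, the gap reads -3.1 kcal/mol and then -3.5 kcal/mol: a move of 0.4 kcal/mol.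

With 105 pairs of 134 reactions of this class counted, 4.1 kcal/mol is the median size of a barrier's move and 0.8 kcal/mol that of a gap's; eight of ten gaps move by 1.4 kcal/mol or less; 79 of the pairs have a gap that is called in the gas phase: in the conductor-like model of acetonitrile the order is kept in 64 of these, turned round in none and too close to call in 15; the class's count takes in this pair too.

When a further pair of the class is taken up, the estimate of the gap in the conductor-like model of acetonitrile is the gap in the gas phase, to within 1.4 kcal/mol in eight cases of ten; a barrier by itself moves by 4.1 kcal/mol in the median, at least twice as far as a gap (0.8 kcal/mol); the 1.4 kcal/mol comes from the spread of the gaps' moves and says nothing of the error of the continuum model.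

This pair's gap moves by 0.4 kcal/mol, within the allowance of 1.4 kcal/mol; the order of the two holds, with the methyl member the lower in the gas phase as in the conductor-like model of acetonitrile.

How often such an estimate holds was counted on some computed cases of the class; for further cases it may hold less often.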